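The bonds to make and break are all there in the labels of `N#C[C:5]1=[CH:9]CCC1=O.FC(F)(F)[C:2](=[O:6])[O:7][OH:10]>>N#C[C@:5]12C(=O)CC[C@H:9]1[O:10]2.FC(F)(F)[C:2]([OH:6])=[O:7]`. The step drawn here, read from left to right, is an epoxidation of an alkene by a peracid (the Prilezhaev reaction). To make: C5-O10, C9-O10 and H10-O6. To break: O10-H10 and O10-O7. That is three bonds formed and two lost, all in the same step. Alongside them, C5-C9 drops to a single bond, O7-C2 rises to a double bond and C2-O6 drops to a single bond.

The alkene partner, `N#C[C:5]1=[CH:9]CCC1=O`, is a cyclopentenone. Its five ring atoms are C5, C9, two methylene carbons and a carbonyl carbon, and C5-C9 is the ring double bond. C5 carries the cyano group, is bonded to the ring carbonyl carbon and has no hydrogen. C9 carries one hydrogen and is bonded to a ring methylene carbon.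

The peracid, `[O:6]=[C:2]([O:7][OH:10])C(F)(F)F`, is trifluoroperacetic acid. C2 bears the trifluoromethyl group, a double bond to O6 and a single bond to O7. O7 is joined to O10 through the peroxide link, and O10 holds H10. O10 is the atom handed over to the alkene carbons, while its hydrogen passes to O6 of the same molecule.

New in `N#C[C@@:5]12[O:10][C@@H:9]1CCC2=O` is the three-membered ring of C5, C9 and O10, fused onto the five-membered ring. The other product, `[O:7]=[C:2]([OH:6])C(F)(F)F`, is trifluoroacetic acid, with the former H10 now on O6.

On geometries from B3LYP-D3(BJ)/def2-SVP throughout: electronic energies in the gas phase, with barriers from the separated molecules. This step's barrier reads 29.3 kcal/mol at M06-2X/def2-TZVP and 25.7 kcal/mol at ωB97M-V/def2-TZVP, a move by -3.6 kcal/mol. Its class, 149 steps computed alike, has a median of -3.9 kcal/mol for that change, with eight of ten from -4.4 kcal/mol to -3.1 kcal/mol: this step lies inside that span. A next step of this class computed alike: its barrier at M06-2X/def2-TZVP plus the class's median, give or take 0.8 kcal/mol, is what to expect at ωB97M-V/def2-TZVP: it held in eight of ten or more of these steps. This step's own sum, 25.4 kcal/mol, misses its barrier at ωB97M-V/def2-TZVP by 0.3 kcal/mol: within the allowance.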